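`CC(C)(C)[C@H:1]1[C:8](C)=[CH:9][O:3]1`

You asked: when the group on C1 of this small oxygen ring is changed, what happens to the barrier of the ring opening, and what else changes along with it?

The one position that varies is C1, and five groups are tried there: tert-butyl, 2-furyl, bromo, fluoro and 3-furyl. Take the tert-butyl member as our drawn example. It starts from `C[C:8]1=[CH:9][O:3][C@H:1]1C(C)(C)C` and ends as `C/C(C=O)=C/C(C)(C)C`. The other members start from `CC1=CO[C@@H]1c1ccco1` for the 2-furyl member, `CC1=CO[C@H]1Br` for the bromo member, `CC1=CO[C@@H]1F` for the fluoro member and `CC1=CO[C@H]1c1ccoc1` for the 3-furyl member.

Each reactant is drawn with a four-membered ring of one oxygen and three carbons. All five members share the same labels. C1 carries the varied group and one hydrogen, C8 carries a methyl group, C9 carries one hydrogen, and O3 links C9 to C1. The ring double bond lies between C8 and C9. With the labels in place, the tert-butyl case reads `CC(C)(C)[C@H:1]1[C:8](C)=[CH:9][O:3]1>>CC(C)(C)/[CH:1]=[C:8](/C)[CH:9]=[O:3]`.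

Now follow the bonds around the ring. O3-C1 breaks, and it is the one bond lost in this step. O3-C9 rises to a double bond. C8-C1 rises to a double bond. C9-C8 drops to a single bond. The ring is gone in the product, an open chain in which C9 has become an aldehyde carbon.

Where does the difference between the members sit? It sits directly on C1, the carbon that gives up its bond to O3. C8, C9 and the methyl group stay the same throughout. The drawings sort the members into two groups. Three members attach a carbon to C1, and two attach a halogen. Within the first group, the tert-butyl member has a saturated carbon bearing three methyl groups. In the two furyl members the attached carbon belongs to a five-membered ring that holds one oxygen. These two differ only in where that ring oxygen stands: in the 2-furyl member it is bonded to the attached carbon, and in the 3-furyl member one carbon lies between them.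

That leaves three things open. How high is the barrier for each group? Does the reaction energy change along with it? And how long is O3-C1 at the saddle point in each member? Let us take one quantity at a time.

First the ground rules for the energies: the level is ωB97M-V/def2-TZVP//B3LYP-D3(BJ)/def2-SVP in the gas phase and the energies are given in electronic energy, unless something else is named; a barrier is counted from the reactant at its lowest located minimum. For the opening of these rings, in rising order of the barrier in electronic energy above the reactant at its lowest located minimum at ωB97M-V/def2-TZVP//B3LYP-D3(BJ)/def2-SVP in the gas phase: the 2-furyl member, 29.6 kcal/mol, and the 3-furyl member, 30.6 kcal/mol, about the same; the tert-butyl member, 33.2 kcal/mol; the fluoro member, 36.0 kcal/mol; the bromo member, 37.6 kcal/mol. Across the five groups the calculation shows a range of 8.0 kcal/mol between the lowest and the highest value of the barrier in electronic energy above the reactant at its lowest located minimum at ωB97M-V/def2-TZVP//B3LYP-D3(BJ)/def2-SVP in the gas phase in the series. The same series also has a range of 9.6 kcal/mol between the lowest and the highest value of the barrier in electronic energy above the reactant at its lowest located minimum at B3LYP-D3(BJ)/def2-SVP in the gas phase in the series.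

A barrier compares the reactant with the saddle point, and a reaction energy compares the reactant with the product, so the second quantity looks at the other end of the step. Now the reaction energies. In rising order of the reaction energy in electronic energy between the separate, relaxed molecules of the two sides at ωB97M-V/def2-TZVP//B3LYP-D3(BJ)/def2-SVP in the gas phase: the 2-furyl member, -27.1 kcal/mol; the 3-furyl member, -23.4 kcal/mol, and the bromo member, -23.4 kcal/mol, about the same; the fluoro member, -21.3 kcal/mol; the tert-butyl member, -18.0 kcal/mol.

Does the reaction energy go along with the barrier here?

Among the five members, in five of the eight pairs that differ in both, the lower barrier in electronic energy above the reactant at its lowest located minimum at ωB97M-V/def2-TZVP//B3LYP-D3(BJ)/def2-SVP in the gas phase goes with the lower reaction energy between the separate, relaxed molecules of the two sides, in the other three with the higher: the two do not go one way together; in one further pair the barrier differs though the reaction energy does not.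

The next quantity is a distance: how long has O3-C1 become at the saddle point? The optimised structures show O3-C1 measuring 2.06 Å at the transition state of the tert-butyl member, O3-C1 measuring 2.07 Å at the transition state of the 2-furyl member and O3-C1 measuring 2.08 Å at the transition state of the 3-furyl member. The two halogen-bearing members come with O3-C1 measuring 2.05 Å at the transition state of the fluoro member and O3-C1 measuring 2.05 Å at the transition state of the bromo member.

Those lengths give one view of the saddle point. By bond order is meant the Wiberg bond order in the IAO basis, at B3LYP-D3(BJ)/def2-SVP, and with that measure you can ask where the saddle point stands between reactant and product. The transition state is central in all five members.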